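The 4-acetylphenyl member: `CC(=O)c1ccc(-[n:8]2[n:7][c:2](C)[o:4][c:1]2=O)cc1>>CC(=O)c1ccc([N-:8][N+:7]#[C:2]C)cc1.O=[C:1]=[O:4]`

The (trimethylsilyl)methyl member: `C[Si](C)(C)C[n:8]1[n:7][c:2](C)[o:4][c:1]1=O>>C[Si](C)(C)C[N-:8][N+:7]#[C:2]C.O=[C:1]=[O:4]`

The pair shown is made of two reactions of a single class: from left to right as drawn, a loss of carbon dioxide from a 1,3,4-oxadiazol-2(3H)-one to a nitrile imine each time.

Same in both: each left-hand side is one molecule built on a five-membered ring, with a methyl group on one ring carbon and a carbonyl oxygen on the other. Read round the ring, the atoms are N8, N7, C2, O4, C1. C2 carries the methyl group, C1 carries the carbonyl oxygen, and C2-N7 is drawn as a double bond.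

Each right-hand side is two molecules. One is carbon dioxide, made of C1, O4 and the carbonyl oxygen. The other is an open chain, the nitrile imine, with a negative formal charge on N8 and a positive one on N7.

C2-O4 breaks and N8-C1 breaks, and the ring is gone. No bond on the right joins two atoms that were unbonded on the left. What the right has instead: C2-N7 rises to a triple bond, and C1-O4 rises to a double bond.

The one group that changes sits on N8. In the 4-acetylphenyl member, a phenyl ring is bonded to N8 through one ring carbon, with the acetyl group para to that carbon. In the (trimethylsilyl)methyl member, a methylene carbon is bonded to N8, and this carbon bears the silicon with its three methyl groups. On both sides of each reaction the group stands directly on N8, an atom whose bonds change; the acetyl group and the silicon stand further off.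

Which member has the lower, that is the more negative, reaction energy is said only for differences above 1.0 kcal/mol; neither the kind of energy nor the medium changes: each number is an electronic reaction energy in the gas phase; for both members the reaction energy is taken between the separate, relaxed molecules of the two sides, right-hand side less left-hand side; structures are not part of the comparison: reactants and products are those optimised at B3LYP-D3(BJ)/def2-SVP for both levels.

Taken at B3LYP-D3(BJ)/def2-SVP, the reaction energy is 43.5 kcal/mol in the 4-acetylphenyl member's case and 50.4 kcal/mol in the (trimethylsilyl)methyl member's; the two differ by 6.9 kcal/mol, with the 4-acetylphenyl member the lower.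

The reaction energies at ωB97M-V/def2-TZVP are 47.9 kcal/mol (the 4-acetylphenyl member) and 54.5 kcal/mol (the (trimethylsilyl)methyl member); the two differ by 6.6 kcal/mol, with the 4-acetylphenyl member the lower.

The difference, the (trimethylsilyl)methyl member's reaction energy less the 4-acetylphenyl member's, is itself a reaction energy: that of a formal exchange, the (trimethylsilyl)methyl member's reaction run forwards and the 4-acetylphenyl member's run backwards.

Putting ωB97M-V/def2-TZVP in place of B3LYP-D3(BJ)/def2-SVP shifts the 4-acetylphenyl member's reaction energy by +4.4 kcal/mol and the (trimethylsilyl)methyl member's by +4.1 kcal/mol; with its sign, the difference is +6.9 kcal/mol before and +6.6 kcal/mol after the change, 0.3 kcal/mol apart.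

In this class, where 86 pairs of 41 reactions are counted, one reaction energy shifts by 4.2 kcal/mol and a pair's difference by 0.2 kcal/mol (median sizes); in eight pairs out of ten the difference changes by 0.6 kcal/mol at most; ranking is possible at B3LYP-D3(BJ)/def2-SVP for 49 pairs: at ωB97M-V/def2-TZVP the ranking comes out the same in 49, opposite in none, too close to call in none; this pair was itself counted.

For a pair of the class that was not counted, the difference at ωB97M-V/def2-TZVP can be put equal to the one at B3LYP-D3(BJ)/def2-SVP, a rule that is off by 0.6 kcal/mol or less eight times out of ten; the ranking is kept in 49 of 49 ranked pairs; the 0.2 kcal/mol of a difference compares with 4.2 kcal/mol for a reaction energy on its own: at least double; the accuracy of either level is not what these counts test.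

Held against that rule, this pair's difference changes by 0.3 kcal/mol, within the rule's 0.6 kcal/mol; the 4-acetylphenyl member stays the lower member, at B3LYP-D3(BJ)/def2-SVP and at ωB97M-V/def2-TZVP.

How often such an estimate holds was counted on some computed cases of the class; for further cases it may hold less often.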